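`C[N-:7][N+:2]#[C:6]c1cccc(C(F)(F)F)c1.FC(F)(F)[N:4]=[CH2:9]`

Five atoms make up the ring in which the bonds change: N7, N2 and C6 in one molecule, N4 and C9 in the other. The step as drawn is `C[N-:7][N+:2]#[C:6]c1cccc(C(F)(F)F)c1.FC(F)(F)[N:4]=[CH2:9]>>C[N:7]1[N:2]=[C:6](c2cccc(C(F)(F)F)c2)[N:4](C(F)(F)F)[CH2:9]1`. As drawn, from left to right, this step is a 1,3-dipolar cycloaddition of a nitrile imine to an imine. Partner A is `C[N-:7][N+:2]#[C:6]c1cccc(C(F)(F)F)c1`, which bears N2, C6 and N7, and partner B is `[CH2:9]=[N:4]C(F)(F)F`, which bears N4 and C9.

What must a reader settle from these structures? Two bonds form, C6-N4 and N7-C9, and they close the ring. C6-N2 is drawn triple on the left and double on the right, while N4-C9 drops to a single bond. C6 bears a phenyl ring with a trifluoromethyl group, N7 bears a methyl group, N4 bears a trifluoromethyl group, and C9 is a methylene end. Four things remain open. How far has each bond come at the saddle point? Which partner gives up electrons? How high is the barrier? Where does the step end?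

Distances come next, and the optimised saddle point has C6-N4 at 2.39 Å and N7-C9 at 2.15 Å at the transition state. How much bonding do those distances carry? Here by bond order is meant the Wiberg bond order in the IAO basis, by charge the IAO charge, at B3LYP-D3(BJ)/def2-SVP. The forming bonds show C6-N4 with a bond order of 0.17 at the transition state and N7-C9 with a bond order of 0.32. What of the bonds already present? The same structure has C6-N2 with a bond order of 2.13, N4-C9 with a bond order of 1.61 and N7-N2 with a bond order of 1.39. How far along is each forming bond? C6-N4 has covered 16% of the way to its product bond order, and N7-C9 has covered 28% of the way to its product bond order. On average the two forming bonds stand at 22% of their change in bond order. Where on the path does this structure stand? The transition state is early.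

Which way has charge moved by this point? In the calculation, partner A has given up 0.19 e of charge at the transition state, and partner B has taken up 0.19 e of charge at the transition state. Which pair of frontier orbitals lies closer? Here, the gap from the HOMO of partner A to the LUMO of partner B at B3LYP-D3(BJ)/def2-SVP, 4.4 eV, is smaller than the gap from the HOMO of partner B to the LUMO of partner A at B3LYP-D3(BJ)/def2-SVP, 6.6 eV.

How high is the climb to this saddle point? Here the level is ωB97M-V/def2-TZVP//B3LYP-D3(BJ)/def2-SVP in the gas phase, energies are told in enthalpy and a barrier is measured from the complex of the two partners, save where something else is named. The calculation gives a barrier that comes to 2.6 kcal/mol in enthalpy above the complex of the two partners at ωB97M-V/def2-TZVP//B3LYP-D3(BJ)/def2-SVP in the gas phase. Does a surrounding medium alter that picture? In one test, going from the gas phase to the SMD (solvation model based on density) continuum model of acetonitrile at B3LYP-D3(BJ)/def2-SVP, in electronic energy, moves the barrier, counted from the complex of the two partners, by 0.3 kcal/mol: the two values count as about the same. Where, finally, does the step end? The path closes with a -56.7 kcal/mol reaction energy in enthalpy between the minima at the two ends of the path at ωB97M-V/def2-TZVP//B3LYP-D3(BJ)/def2-SVP in the gas phase.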